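How high is the barrier in the following step? The reaction as drawn is `FC([C@](CC(C)(C)c1ccc(F)[c:6]c1OC[CH:5]=[CH2:4])(O)Cn1ccc(c2ccccc21)=O)(F)F>>C(C(c1ccc(F)[c:6]2c1OC[C@H:5]2[CH2:4])(C)C)[C@@](C(F)(F)F)(O)Cn1ccc(c2ccccc12)=O`. In kind, the step is a five-membered ring closure by an aryl radical onto an allyl group.

On the left, C6 is the ring carbon drawn as the radical centre. It stands between the ring carbon bearing fluorine and the ring carbon bearing the ether oxygen. That oxygen carries a methylene group, and this methylene is bonded to C5, which is joined to the terminal carbon C4 by a double bond. One bond forms, C5-C6, and no drawn bond breaks. C4-C5 turns into a single bond, and on the right the radical centre is drawn on C4, a methylene end. The rest of the molecule, with its two methyl groups, hydroxyl group, trifluoromethyl group and bicyclic ring, has no bond that changes as drawn.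

Two questions of geometry stand open. How far apart are C5 and C6 at the saddle point, and how long is C4-C5 there? The calculation places C5-C6 at 2.41 Å in the transition state, beside a C4-C5 length of 1.34 Å in the transition state. For comparison, the two sides of the step give C4-C5 measuring 1.32 Å in the path's first minimum and C4-C5 at 1.48 Å at the path's product end. The bond that forms measures C5-C6 at 1.52 Å at the end of the path.

What does the step cost in energy? A neural network potential named OrbMol v2 produced geometries and energies. Here barriers count from the reactant-side minimum, in gas-phase electronic energy. The calculation yields a barrier of 1.1 kcal/mol. And how do the two sides compare in energy? For the whole step there is a reaction energy that comes to -37.5 kcal/mol between the path's two minima. One initial conformer lies behind the barrier. The potential approximates ωB97M-V/def2-TZVPD.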